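On the board we have `C[Si](C)(C)Oc1cc[n:9]cc1.[CH2:8]1[O:6][O:2]1>>C[Si](C)(C)Oc1cc[n+:9]([O-:6])cc1.[CH2:8]=[O:2]`, and we begin with what sits at the reacting atoms. N9 is the nitrogen of a pyridine, flanked by two ring carbons, and a siloxy group stands on the ring carbon para to it. The partner is a three-membered ring of one carbon and two oxygens. C8 carries two hydrogens and is bonded to O6 and to O2, and O6 is bonded to O2.

As drawn, from left to right, this step is an oxidation of a pyridine at nitrogen to its N-oxide by a dioxirane.

As drawn, N9-O6 forms, O6-O2 breaks and O6-C8 breaks, while O2-C8 rises to a double bond in the formaldehyde on the right. N9 ends with a positive formal charge and O6 with a negative one.

From these structures one would expect the lone pair of N9 to attack O6. The forecaster reasoned that the oxygen-oxygen bond would need little encouragement from a nucleophile. The forecaster argued that the siloxy group would feed electron density into the ring and raise the nucleophilicity of N9. That should lower the barrier somewhat. The forecaster expected O6-C8 to stay nearly intact at the transition state and to break only afterwards, so N9-O6 should change before O6-C8. The forecaster judged that a good donor would make the transition state early. The forecaster pictured a path in two stages around one transition state, with attack and oxygen-oxygen rupture in the first stage and the release of formaldehyde in the second.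

Now we walk along the path from the reactant end. Unless something else is named, an energy here is an electronic energy at B3LYP-D3(BJ)/def2-SVP in the gas phase and a barrier is counted from the complex of the two partners, and bond orders are Wiberg bond orders in the IAO basis. Our eyes go to N9 and O6 and to the two ring bonds of O6: the point at 2% of the stretch of the path in which the bonds change has an electronic energy at B3LYP-D3(BJ)/def2-SVP in the gas phase of 7.7 kcal/mol above the complex of the two partners, with 2.22 Å for N9-O6 (bond order 0.10), 1.56 Å for O6-O2 (0.87), 1.37 Å for O6-C8 (0.97).

Where does the transition state lie? 40% of the stretch of the path in which the bonds change lies before the transition state. The blind forecast that the transition state would be early holds: judged by how far the bond changes have come at the transition state, 36% on average (under 40% early, over 60% late), the transition state is early; the per cent of the stretch says where it lies on the way, which is another measure.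

How high is that saddle point? In the calculation we get a 23.8 kcal/mol barrier in electronic energy above the complex of the two partners at ωB97M-V/def2-TZVP//B3LYP-D3(BJ)/def2-SVP in the gas phase. Beside it stands a 14.9 kcal/mol barrier in electronic energy above the complex of the two partners at B3LYP-D3(BJ)/def2-SVP in the gas phase. The blind forecast of 13.0 kcal/mol for the barrier in electronic energy above the complex of the two partners at B3LYP-D3(BJ)/def2-SVP in the gas phase lies 1.9 kcal/mol under the calculated value and counts as a hit.

Do the two ring bonds of O6 change together or one after the other? Along the path O6-C8 lags behind O6-O2. Here O6-O2 is half changed at 37% of the stretch of the path in which the bonds change, and O6-C8 is half changed at 63% of that stretch. Concerning the sequence at N9 and O6, the blind forecast that N9-O6 would change before O6-C8 along the path stays open: the calculation does not settle it. The forecast that the path would run in two stages does not hold: along the path the bonds change in one stage.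

Back to N9, O6 and O2, and to C8 beside them: the point at 100% of the stretch of the path in which the bonds change has an electronic energy at B3LYP-D3(BJ)/def2-SVP in the gas phase of 25.4 kcal/mol below the complex of the two partners, with 1.28 Å for N9-O6 (bond order 1.22), 2.62 Å for O6-O2 (0.05), 2.16 Å for O6-C8 (0.13). At 100% of that stretch the path is not yet at its end: the energy there lies 5.1 kcal/mol above the minimum at the product end of the path. The calculation finds a -30.5 kcal/mol reaction energy in electronic energy between the minima at the two ends of the path at B3LYP-D3(BJ)/def2-SVP in the gas phase.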